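`CCOC(=O)[C:9]1=[C:2](Cl)[C:3](=O)[C:8](=[O:4])[N:5]1C`

Trust nothing yet except the drawing. The reactant is a five-membered ring. N5 carries a methyl group, and its ring neighbours are C8 and C9. C9 bears an ethyl ester group and is joined by a double bond to C2, which bears a chlorine atom. C3 and C8 each carry a carbonyl oxygen, and the one on C8 is O4. C8 sits between N5 and C3.

The step as drawn is `CCOC(=O)[C:9]1=[C:2](Cl)[C:3](=O)[C:8](=[O:4])[N:5]1C>>CCOC(=O)/[C:9]([C:2](Cl)=[C:3]=O)=[N:5]\C.[C-:8]#[O+:4]`. As drawn, from left to right, this step is a loss of carbon monoxide from a pyrrole-2,3-dione to an imidoylketene.

Two bonds break, N5-C8 and C8-C3, and C8 leaves with O4. In the open chain on the right, N5-C9 rises to a double bond, C3-C2 rises to a double bond and C2-C9 drops to a single bond; in the carbon monoxide, C8-O4 rises to a triple bond.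

The forecaster reasoned that a bond between two carbonyl carbons would be weak. It reasoned that the amide bond N5-C8 would resist stretching until the carbon monoxide was on its way. It expected C8-C3 to lengthen first and N5-C8 to finish breaking afterwards, on a path of two stages through one transition state. The forecaster judged that the step should be uphill and that the second bond should break beyond the saddle, so the transition state should lie late. It guessed a barrier from the cost of expelling carbon monoxide from a rigid ring.

Now to the calculation. Unless the sentence names something else, read every energy as electronic energy at B3LYP-D3(BJ)/def2-SVP in the gas phase and every barrier as measured from the minimum at the reactant end of the path. By bond order is meant the Wiberg bond order in the IAO basis.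

What do N5-C8 and C8-C3 measure along the path? Once 24% of the stretch of the path in which the bonds change lies behind, the electronic energy at B3LYP-D3(BJ)/def2-SVP in the gas phase has come to 28.1 kcal/mol above the minimum at the reactant end of the path; N5-C8 measures 1.61 Å (bond order 0.85), C8-C3 measures 1.86 Å (0.67).

Where on this stretch does the saddle sit? The transition state lies at 64% of the stretch of the path in which the bonds change.

And by the bond orders of the two breaking bonds, what kind of saddle is it? The blind forecast that the transition state would be late holds: the two breaking bonds have made 78% of their change in bond order at the transition state, on average: by that measure (under 40% early, over 60% late) it is late; where it lies on the way, in per cent of the stretch, is another measure.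

Which of the two bonds moves first? N5-C8 has made half of its change by 38% of the stretch of the path in which the bonds change, and C8-C3 has made half of its change by 45% of that stretch. The blind forecast that C8-C3 would change before N5-C8 along the path has these numbers leaning against it: they put N5-C8 ahead, though not by enough on every measure for a firm call.

What shape does the whole change take? The forecast that the path would run in two stages does not hold: along the path the bonds change in one stage.

How high is the saddle, then? For its height the calculation finds a barrier of 45.8 kcal/mol in electronic energy above the minimum at the reactant end of the path at ωB97M-V/def2-TZVP//B3LYP-D3(BJ)/def2-SVP in the gas phase. The path itself has a barrier of 49.5 kcal/mol in electronic energy above the minimum at the reactant end of the path at B3LYP-D3(BJ)/def2-SVP in the gas phase. The blind forecast of 40.0 kcal/mol for the barrier in electronic energy above the minimum at the reactant end of the path at B3LYP-D3(BJ)/def2-SVP in the gas phase turned out 9.5 kcal/mol too low.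

Beyond the saddle, what remains of N5-C8 and C8-C3? Once 75% of the stretch of the path in which the bonds change lies behind, the electronic energy at B3LYP-D3(BJ)/def2-SVP in the gas phase has come to 49.1 kcal/mol above the minimum at the reactant end of the path; N5-C8 measures 2.31 Å (bond order 0.18), C8-C3 measures 2.47 Å (0.12).

The path goes on beyond the point at 75% of that stretch: the energy there is still 7.3 kcal/mol above the minimum at the product end of the path. The calculation gives a reaction energy of 41.8 kcal/mol in electronic energy between the minima at the two ends of the path at B3LYP-D3(BJ)/def2-SVP in the gas phase. With the geometries unchanged, a better level, ωB97M-V/def2-TZVP, gives this step a reaction energy of +32.5 kcal/mol.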